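`[H]/[N:2]=[N:8]\[C:1](C)=[C:7](N)N`

One bond has to be made: C7-N2 forms, and no bond is cut outright. In `[H]/[N:2]=[N:8]\[C:1](C)=[C:7](N)N` the atoms N2, N8, C1 and C7 stand in a chain, N2 double-bonded to N8, N8 single-bonded to C1, C1 double-bonded to C7. C7 carries two amino groups and C1 a methyl group.

What does joining the two ends of that chain do to the bonds in between? C7-C1 drops to a single bond. C1-N8 rises to a double bond. N8-N2 drops to a single bond. The product is `C[C:1]1=[N:8][NH:2][C:7]1(N)N`, in which N2 keeps its hydrogen.

What shape does the saddle point have? The reacting atoms form a ring of four atoms there: N2, N8, C1 and C7. The saddle point and the minima on both sides of it were optimised at B3LYP-D3(BJ)/def2-SVP, and every other level named below is a single point on those geometries.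

How high is the climb, and how much does the number move from one level to the next? A convention comes before any energy: energies are given in electronic energy at B3LYP-D3(BJ)/def2-SVP in the gas phase, unless something else is named, and a barrier is counted from the minimum at the reactant end of the path.

For the climb from the open chain to the saddle point, on the geometries optimised at B3LYP-D3(BJ)/def2-SVP, the saddle point's and those of the minima on both sides, the barrier in electronic energy above the minimum at the reactant end of the path in the gas phase comes to 34.6 kcal/mol at B3LYP-D3(BJ)/def2-SVP, 34.7 kcal/mol at B3LYP/def2-SVP, 36.8 kcal/mol at M06-2X/def2-TZVP and 34.3 kcal/mol at ωB97M-V/def2-TZVP.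

Where does the ring end up relative to the open chain? At the geometry's own level the calculation gives a reaction energy of 6.7 kcal/mol in electronic energy between the minima at the two ends of the path at B3LYP-D3(BJ)/def2-SVP in the gas phase. With the dispersion term left out it gives a reaction energy of 6.1 kcal/mol in electronic energy between the minima at the two ends of the path at B3LYP/def2-SVP//B3LYP-D3(BJ)/def2-SVP in the gas phase. The third level yields a reaction energy of 2.4 kcal/mol in electronic energy between the minima at the two ends of the path at M06-2X/def2-TZVP//B3LYP-D3(BJ)/def2-SVP in the gas phase. The fourth yields a reaction energy of -0.3 kcal/mol in electronic energy between the minima at the two ends of the path at ωB97M-V/def2-TZVP//B3LYP-D3(BJ)/def2-SVP in the gas phase.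

How do the barriers stand against that of the geometry's own level? As for the dispersion term, at B3LYP-D3(BJ)/def2-SVP, in electronic energy, the D3(BJ) dispersion term moves the barrier, counted from the minimum at the reactant end of the path, by 0.1 kcal/mol, which counts as about the same.

Next in the order of levels, going from B3LYP-D3(BJ)/def2-SVP to M06-2X/def2-TZVP//B3LYP-D3(BJ)/def2-SVP, in electronic energy in the gas phase, raises the barrier, counted from the minimum at the reactant end of the path, by 2.2 kcal/mol.

For the remaining level, going from B3LYP-D3(BJ)/def2-SVP to ωB97M-V/def2-TZVP//B3LYP-D3(BJ)/def2-SVP, in electronic energy in the gas phase, moves the barrier, counted from the minimum at the reactant end of the path, by 0.4 kcal/mol, which counts as about the same.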